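Let us begin with the reaction as drawn: `O=[C:6]=[C:7](Cl)Cl.C1COC([CH:1]=[O:4])O1>>O=[C:6]1[C:7](Cl)(Cl)[C@H:1](C2OCCO2)[O:4]1`. What sits on the reacting atoms, and what sits next to them? Take the ketene. Its C7 carries two chlorine atoms and no hydrogen, and it is doubly bonded to C6. And C6? It has no substituent at all: it bears only that double bond to C7 and a second double bond, to an unlabelled oxygen atom. Now turn to the aldehyde. Its carbon, C1, carries one hydrogen atom, a double bond to O4, and one substituent. What is that substituent? Count it off and you find a ring of five atoms, two oxygens and three carbons, attached through the carbon that stands between the two oxygens. You therefore have a cyclic acetal carbon right next to C1, with two oxygen atoms on it. O4 itself carries nothing beyond its double bond to C1.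

As drawn, from left to right, this step is a [2+2] cycloaddition of a ketene with a carbonyl compound to a beta-lactone.

Which bonds change on the way? You have four atoms to watch: C6, C7, C1 and O4. Two bonds form. C7-C1 is a new bond, joining the carbon with the two chlorine atoms to the aldehyde carbon. C6-O4 is a new bond as well, joining the central ketene carbon to the aldehyde oxygen. Does anything break outright? No. C7-C6 drops to a single bond, and C1-O4 drops to a single bond, so both pairs of atoms stay bonded in the product.

Where does each group end up? In the product C6, C7, C1 and O4 stand in one ring. C7 keeps both chlorine atoms and now has C6 and C1 as its carbon neighbours. C6 keeps its double bond to the unlabelled oxygen and is bonded to O4 and C7. C1 keeps its hydrogen atom and the acetal ring, and it is now a stereocentre, drawn with one configuration. The acetal ring itself comes through the step with its atoms and bonds unchanged.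

At B3LYP-D3(BJ)/def2-SVP in the gas phase: electronic energies, counted from the complex of the two partners; a bond's progress is the share made of its change in Wiberg bond order between the path's two ends. This step's barrier is 19.8 kcal/mol and its reaction energy -39.3 kcal/mol. The saddle point has C7-C1 at 2.60 Å (bond order 0.24) and C6-O4 at 1.56 Å (bond order 0.65). At the saddle point the two forming bonds have come 43% of their way on the mean; its class, 342 steps computed alike, has a median of 34%, with eight of ten from 29% to 41%: this step lies over the upper end of that span. Up to a reaction energy of -30.7 kcal/mol, their median, these steps make up the more downhill half, with saddle points at a median of 32%; the other half at 36%: 4 points apart, the more downhill half the less far along, but step by step the tie is weak (a correlation of +0.33 between reaction energy and progress; under +0.50): in this class the two halves do not part clearly; this step is of the more downhill half. Three classes, computed alike and ordered by their median reaction energies, each with that median and, behind it, the median of how far the bonds have come at its saddle points: 258 steps of the kind a 1,3-dipolar cycloaddition of an azomethine ylide to an alkene: -43.0 kcal/mol, 27%; this step's own class, 342 steps: -30.7 kcal/mol, 34%; 67 steps of the kind a [1,7]-sigmatropic hydrogen shift: -3.7 kcal/mol, 49%. In this step's class the bonds have come within 7 points of the class's median in eight of ten or more of the steps: so much to allow for on a next step of the class.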